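`COC(OC)[C:9]1=[CH:3][C@@H:5](C)[N:8]=[N:1][CH2:6]1>>COC(OC)[C:9](/[CH:3]=[CH:5]\C)=[CH2:6].[N:8]#[N:1]`

`CC(C)(C)O[C:9]1=[CH:3][C@H:5](C)[N:8]=[N:1][CH2:6]1>>CC(C)(C)O[C:9](/[CH:3]=[CH:5]\C)=[CH2:6].[N:1]#[N:8]`

The pair shown is made of two reactions of a single class: from left to right as drawn, a retro-Diels-Alder loss of dinitrogen from a 3,6-dihydropyridazine to a diene each time.

In both reactions the left-hand side is one molecule, a six-membered ring that holds two neighbouring nitrogen atoms joined by a double bond, and the right-hand side is two molecules, an open-chain diene and dinitrogen. The ring runs from C9 through C3, C5, N8, N1 and C6 back to C9, with a methyl group on C5 and a methylene unit at C6. In the dimethoxymethyl member and the tert-butoxy member alike, C5-N8 and C6-N1 break, so the ring is open and N1 and N8 stand apart from the carbon chain. C5-C3 and C9-C6 each rise to a double bond, N1-N8 rises to a triple bond, and C3-C9 drops to a single bond. The one group that is changed stands on C9. In the dimethoxymethyl member, C9 carries a carbon bearing two methoxy groups; in the tert-butoxy member, C9 carries an oxygen bearing a tert-butyl group. On the left-hand side, C9 is a ring atom whose two ring bonds change, next to C6 of the broken C6-N1 bond. On the right-hand side, the group stands on C9 as an inner carbon of the diene, next to the methylene end C6.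

The same structures, those optimised in the gas phase, are used in both media; only the medium changes; the reaction energies stay electronic and at B3LYP-D3(BJ)/def2-SVP; two reaction energies within 1.0 kcal/mol of each other are too close to call; otherwise the more negative one is named as the lower; right-hand side less left-hand side, taken between the separate, relaxed molecules of the two sides: that is either member's reaction energy. The dimethoxymethyl member has a reaction energy of -28.3 kcal/mol in the gas phase, the tert-butoxy member one of -30.7 kcal/mol; the two differ by 2.4 kcal/mol, with the tert-butoxy member the lower. Taken in a conductor-like polarizable continuum model of acetonitrile, the reaction energy is -24.5 kcal/mol in the dimethoxymethyl member's case and -27.1 kcal/mol in the tert-butoxy member's; the two differ by 2.6 kcal/mol, with the tert-butoxy member the lower. Run the tert-butoxy member's reaction forwards and the dimethoxymethyl member's backwards, on paper: the energy of that exchange is the tert-butoxy member's reaction energy less the dimethoxymethyl member's. The dimethoxymethyl member's reaction energy shifts by +3.8 kcal/mol between the gas phase and the conductor-like model of acetonitrile; the tert-butoxy member's shifts by +3.6 kcal/mol; the difference between the two changes by 0.2 kcal/mol, from -2.4 kcal/mol to -2.6 kcal/mol. For this class the count runs over 315 pairs, which draw on 253 reactions: a pair's difference changes by a median of 0.4 kcal/mol, against 3.2 kcal/mol for a reaction energy alone, both as sizes; in eight pairs out of ten the change is 0.8 kcal/mol or less; for the 240 pairs that can be ranked in the gas phase, the ranking in the conductor-like model of acetonitrile is the same in 221, reversed in 1 and too close to call in 18; this pair was itself counted. If a further pair from the class is to be judged, take the difference as it stands in the gas phase and use that value in the conductor-like model of acetonitrile: eight pairs out of ten stay within 0.8 kcal/mol; in 221 of the 240 ranked pairs the lower member stays the same; single reaction energies are shifted at least twice as much, 3.2 kcal/mol against 0.4 kcal/mol in the median; whether the continuum model is right in itself, these counts do not say. In this pair the difference changes by 0.2 kcal/mol, within the rule's 0.8 kcal/mol; and the tert-butoxy member keeps the lower reaction energy from the gas phase to the conductor-like model of acetonitrile.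

How often such an estimate holds was counted on some computed cases of the class; for further cases it may hold less often.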